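Let us start with what stands on the board. In `[O-:5]/[S+:7]=[CH:9]/C1CCC1`, C9 carries a cyclobutyl ring and a hydrogen and is doubly bonded to S7. S7 carries O5, and the drawing puts a positive charge on S7 and a negative charge on O5. In `[CH:6]#[C:8]C(C)=O`, C8 bears an acetyl group, C6 bears a hydrogen, and a triple bond joins the two carbons. With labels on the reacting atoms, the step reads `C1CC(/[CH:9]=[S+:7]/[O-:5])C1.CC(=O)[C:8]#[CH:6]>>CC(=O)[C:8]1=[CH:6][C@@H:9](C2CCC2)[S:7][O:5]1`.

The step drawn here, read from left to right, is a 1,3-dipolar cycloaddition of a sulfine (a thiocarbonyl oxide) to an alkyne.

Two bonds form, C9-C6 and O5-C8, and C9-S7 drops to a single bond. C6-C8 is triple on the left and double on the right. The product has a five-membered ring made of C8, C6, C9, S7 and O5, with the acetyl group on C8 and the cyclobutyl ring on C9. At the saddle point, the reacting atoms form a ring of five atoms. The saddle point and the minima on both sides are optimised at B3LYP-D3(BJ)/def2-SVP, in the gas phase, and every other level we write up here is a single point on those geometries. How high is this saddle point? And how far does that number differ from level to level?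

We fix our convention first: unless something else is named, an energy here is an electronic energy at B3LYP-D3(BJ)/def2-SVP in the gas phase, and a barrier is counted from the separated molecules. On that footing the calculation gives a 6.4 kcal/mol barrier in electronic energy above the separated molecules at B3LYP-D3(BJ)/def2-SVP in the gas phase. We stay with one functional for the next two single points. The first of them yields a 14.1 kcal/mol barrier in electronic energy above the separated molecules at B3LYP/def2-SVP//B3LYP-D3(BJ)/def2-SVP in the gas phase. A change of basis set brings us to a 6.5 kcal/mol barrier in electronic energy above the separated molecules at B3LYP-D3(BJ)/6-31G(d)//B3LYP-D3(BJ)/def2-SVP in the gas phase. Then we write down two other functionals, each with its own basis set. The first of this pair gives a 13.2 kcal/mol barrier in electronic energy above the separated molecules at PBE0-D3(BJ)/def2-TZVP//B3LYP-D3(BJ)/def2-SVP in the gas phase. The second gives a 19.8 kcal/mol barrier in electronic energy above the separated molecules at ωB97X-D/def2-TZVP//B3LYP-D3(BJ)/def2-SVP in the gas phase.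

Now the reaction energies, for the whole passage from the two molecules to the ring. We begin again with the level of the geometry, which has a reaction energy of -70.5 kcal/mol in electronic energy between the separate, relaxed molecules of the two sides at B3LYP-D3(BJ)/def2-SVP in the gas phase. In the same order, the next single point has a reaction energy of -62.7 kcal/mol in electronic energy between the separate, relaxed molecules of the two sides at B3LYP/def2-SVP//B3LYP-D3(BJ)/def2-SVP in the gas phase. The change of basis set comes with a reaction energy of -68.1 kcal/mol in electronic energy between the separate, relaxed molecules of the two sides at B3LYP-D3(BJ)/6-31G(d)//B3LYP-D3(BJ)/def2-SVP in the gas phase. The calculation then puts down a reaction energy of -58.8 kcal/mol in electronic energy between the separate, relaxed molecules of the two sides at PBE0-D3(BJ)/def2-TZVP//B3LYP-D3(BJ)/def2-SVP in the gas phase. Our last entry in this column is a reaction energy of -54.3 kcal/mol in electronic energy between the separate, relaxed molecules of the two sides at ωB97X-D/def2-TZVP//B3LYP-D3(BJ)/def2-SVP in the gas phase.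

Back to the barrier, and to a second column beside the first, where each single point is set against the level of the geometry. How large is each step across, and which way does it go? For the first entry, going from B3LYP-D3(BJ)/def2-SVP to B3LYP/def2-SVP//B3LYP-D3(BJ)/def2-SVP, in electronic energy in the gas phase, raises the barrier, counted from the separated molecules, by 7.7 kcal/mol. For the entry with the changed basis set, going from B3LYP-D3(BJ)/def2-SVP to B3LYP-D3(BJ)/6-31G(d)//B3LYP-D3(BJ)/def2-SVP, in electronic energy in the gas phase, moves the barrier, counted from the separated molecules, by 0.1 kcal/mol, which counts as about the same. Turning to the other two functionals, going from B3LYP-D3(BJ)/def2-SVP to PBE0-D3(BJ)/def2-TZVP//B3LYP-D3(BJ)/def2-SVP, in electronic energy in the gas phase, raises the barrier, counted from the separated molecules, by 6.8 kcal/mol. And for the last entry on the board, going from B3LYP-D3(BJ)/def2-SVP to ωB97X-D/def2-TZVP//B3LYP-D3(BJ)/def2-SVP, in electronic energy in the gas phase, raises the barrier, counted from the separated molecules, by 13.4 kcal/mol.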